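The forecaster thought at once of a diene folding up on itself. The open chain `C[C:8](C)=[C:1](N)/[CH:7]=[CH:2]\N` has four carbons in a row, C8, C1, C7 and C2, and the product `C[C:8]1(C)[C:1](N)=[CH:7][C@H:2]1N` is the four-membered ring made from them. As drawn, C8-C2 forms. C1-C8 drops to a single bond, C1-C7 rises to a double bond, and C7-C2 drops to a single bond. C8 carries two methyl groups, C1 carries an amino group, and C2 carries the other amino group.

The forecaster reasoned that the two amino groups would stabilize the open diene through the extended pi system. It reasoned that after closure the amino group on C2 would sit on a saturated carbon and would donate nothing. The forecaster concluded that the closure should cost energy overall. From that the forecaster inferred that the transition state would look like the ring, with the new bond already advanced. For the distance between the two chain ends at the saddle point, the forecaster assumed a usual value for closures of this type. It thought the dimethyl end and the amino group on C2 would stretch that distance slightly. For the barrier, the forecaster pictured the unsubstituted diene as the starting figure. It reasoned that the amino groups would ease the closure itself, while the stabilized reactant and the two methyl groups on C8 would push the other way. The forecaster judged that these effects should come near to cancelling.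

Now to the geometry that the calculation finds. The reacting atoms form a ring of four atoms at the saddle point, and along the path the bonds change in one stage. The calculation gives C8-C2 measuring 2.25 Å at the transition state, against C8-C2 measuring 1.59 Å at the product end of the path. A word on the bookkeeping of bonds: the charges are IAO charges and the bond orders are of Wiberg's kind, in the IAO basis, at B3LYP-D3(BJ)/def2-SVP. The calculation gives a bond order of 0.47 for C8-C2 at the transition state, and C8-C2 has covered 48% of the way to its product bond order. Around the rest of the ring it gives a bond order of 1.22 for C1-C8, a bond order of 1.47 for C1-C7 and a bond order of 1.30 for C7-C2.

Next comes the question of how high the climb is. For the energies, the level is M06-2X/def2-TZVP//B3LYP-D3(BJ)/def2-SVP in the gas phase and the energies are given in electronic energy, unless something else is named; a barrier is counted from the minimum at the reactant end of the path. The calculation gives a barrier of 55.9 kcal/mol in electronic energy above the minimum at the reactant end of the path at M06-2X/def2-TZVP//B3LYP-D3(BJ)/def2-SVP in the gas phase. For the ring against the open chain it gives a reaction energy of 11.0 kcal/mol in electronic energy between the minima at the two ends of the path at M06-2X/def2-TZVP//B3LYP-D3(BJ)/def2-SVP in the gas phase.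

That leaves the three guesses. On the distance between the chain ends: the blind forecast of 2.15 Å for C8-C2 at the transition state came out 0.10 Å too short, which counts as a hit. On the look of the saddle point: the blind forecast that the transition state would be late does not hold: the transition state is central. On the height of the climb: the blind forecast of 38.0 kcal/mol for the barrier in electronic energy above the minimum at the reactant end of the path at M06-2X/def2-TZVP//B3LYP-D3(BJ)/def2-SVP in the gas phase came out 17.9 kcal/mol too low.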